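The question is how high the barrier of the step `C[S@:1]([CH2:8][C:9](c1cccc(C(F)(F)F)c1)=[CH2:4])=[O:7]>>C[S:1][O:7][CH2:4][C:9](c1cccc(C(F)(F)F)c1)=[CH2:8]` lies, how long the forming and the breaking bond are at the transition state, and where on the path that transition state stands.

The forecaster could see the structures, the bonds that change, the level and the medium, and it could see no number from the calculation. In the reactant, S1 carries the methyl group, O7 and C8. C8 is joined to C9, which bears the aryl ring with its trifluoromethyl group and is double-bonded to C4. As drawn, C4-O7 forms and C8-S1 breaks, S1 keeps O7 and the methyl group, S1-O7 drops from a double to a single bond, and the carbon-carbon double bond ends up between C9 and C8.

The step drawn here, read from left to right, is a [2,3]-sigmatropic rearrangement of an allylic sulfoxide or selenoxide (the Mislow-Evans type).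

The forecaster pictured a single pericyclic shift across a ring of five atoms. O7 would attack C4 while C8-S1 would loosen. It reasoned that the aryl ring on C9 would slightly stabilize any partial cation-like or radical character at that carbon. It reasoned that the remote trifluoromethyl group would mostly withdraw electron density. The forecaster judged that neither effect should alter the barrier much against a simple allyl methyl sulfoxide. The forecaster reasoned that no solvent would be present to stabilize the polarized sulfoxide in the gas phase. The forecaster inferred its figure for the free energy of activation from these points.

For the geometry, the forecaster expected the forming carbon-oxygen bond to be stretched well beyond a normal single bond. It reasoned that the breaking carbon-sulfur bond should be the longer of the two at the transition state, since that bond would be longer and weaker from the start. The forecaster argued that bond making and bond breaking should proceed in step and that the reaction should be only mildly uphill. The forecaster concluded that the transition state should lie centrally.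

Now the height. Unless something else is named, an energy here is a free energy (harmonic, 1 M) at ωB97M-V/def2-TZVP on geometries from B3LYP-D3(BJ)/def2-SVP in the gas phase and a barrier is counted from the reactant at its lowest located minimum. The step as a whole comes with a reaction energy of 1.0 kcal/mol in free energy (harmonic, 1 M) between the reactant and the product, each at its lowest located minimum at ωB97M-V/def2-TZVP//B3LYP-D3(BJ)/def2-SVP in the gas phase. For the climb itself, the calculation gives a 25.2 kcal/mol barrier in free energy (harmonic, 1 M) above the reactant at its lowest located minimum at ωB97M-V/def2-TZVP//B3LYP-D3(BJ)/def2-SVP in the gas phase. The blind forecast of 26.0 kcal/mol for the barrier in free energy (harmonic, 1 M) above the reactant at its lowest located minimum at ωB97M-V/def2-TZVP//B3LYP-D3(BJ)/def2-SVP in the gas phase came out 0.8 kcal/mol too high, which counts as a hit.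

Turning to the forming bond, the product end has a C4-O7 distance of 1.44 Å at the product end of the path, and the transition state has a C4-O7 distance of 2.11 Å at the transition state. The forecast of 2.05 Å for C4-O7 came out 0.06 Å too short, which counts as a hit. The breaking bond starts from a C8-S1 distance of 1.88 Å at the reactant end of the path, and the optimised transition state has a C8-S1 distance of 2.46 Å at the transition state. The forecast of 2.40 Å for C8-S1 came out 0.06 Å too short, which counts as a hit.

The path runs in one stage. Where the transition state stands on that path is a question of bond orders. By bond order is meant the Wiberg bond order in the IAO basis, by charge the IAO charge, at B3LYP-D3(BJ)/def2-SVP. At the transition state the forming bond shows a bond order of 0.34 for C4-O7 at the transition state, and the breaking bond shows a bond order of 0.37 for C8-S1. Within the allyl frame and at sulfur, the computed structure has a bond order of 1.40 for C9-C8, a bond order of 1.46 for C4-C9 and a bond order of 1.17 for S1-O7. At the reactant end the calculation places S1 with a charge of 1.04 e at the reactant end of the path and O7 with a charge of -0.87 e. The transition state carries S1 with a charge of 0.69 e at the transition state and O7 with a charge of -0.70 e. C4-O7 has covered 35% of the way to its product bond order, and C8-S1 has covered 54% of the way to its product bond order. C8-S1 is further along than C4-O7 at the transition state. On average the two forming and breaking bonds stand at 44% of their change in bond order at the transition state, with a synchronicity of 0.78 at the transition state. The blind forecast that the transition state would be central holds: the saddle point is central.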